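Question: follow the reaction below along its path, and state where the transition state lies, how high the barrier is, and whether the two new bonds change together or one after the other.

The reaction as drawn is `CC(=O)c1ccc([C:7](=[O:2])[CH:9]=[C:8]=[O:6])cc1.FC(F)(F)[CH:1]=[O:4]>>CC(=O)c1ccc([C:7]2=[CH:9][C:8](=[O:6])[O:4][C@@H:1](C(F)(F)F)[O:2]2)cc1`.

At the reactant end of the path, every bond stands as it does on the left of that arrow. One reactant is an alpha-oxoketene. In it, C7 carries the carbonyl oxygen O2 and a benzene ring, and that ring bears an acetyl group at the position opposite. C7 is joined by a single bond to C9, the carbon with one hydrogen. C9 is double-bonded to C8, and C8 is double-bonded to O6. The other reactant is an aldehyde: C1 carries a hydrogen and the trifluoromethyl group, and it is double-bonded to O4.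

The step drawn here, read from left to right, is a [4+2] cycloaddition of an alpha-oxoketene with a carbonyl compound to a 1,3-dioxin-4-one.

On the right of the arrow stands a six-membered ring with two oxygen atoms in it. Reading the labels across the arrow, two bonds form. O2-C1 is a new bond from the ketone oxygen to the aldehyde carbon, and C8-O4 is a new bond from the ketene carbon to the aldehyde oxygen. C1-O4 drops to a single bond. O2-C7 drops to a single bond. C9-C8 drops to a single bond, while C7-C9 rises to a double bond. O6 stays on C8 as a carbonyl oxygen. Every atom of both reactants ends up in the one product.

From here on the account rests on the calculation. The level is B3LYP-D3(BJ)/def2-SVP in the gas phase and the energies are given in electronic energy, unless something else is named; a barrier is counted from the complex of the two partners. The charges are IAO charges and the bond orders are of Wiberg's kind, in the IAO basis.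

The atoms to watch along the climb are the pairs O2 with C1 and C8 with O4. 25% into the stretch of the path in which the bonds change, the electronic energy at B3LYP-D3(BJ)/def2-SVP in the gas phase stands at 6.3 kcal/mol above the complex of the two partners; O2-C1 is 2.14 Å long (bond order 0.18), C8-O4 is 2.29 Å long (0.10).

Where does the transition state lie? The transition state comes at 36% of the stretch of the path in which the bonds change. Judged by how far the bond changes have come, the transition state is early.

How high does the path stand there? The calculation gives a barrier in electronic energy above the complex of the two partners at B3LYP-D3(BJ)/def2-SVP in the gas phase that comes to 6.5 kcal/mol. Beside it stands a barrier in electronic energy above the complex of the two partners at ωB97M-V/def2-TZVP//B3LYP-D3(BJ)/def2-SVP in the gas phase that comes to 9.5 kcal/mol.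

The path has a single stage.

Do O2-C1 and C8-O4 change together or one after the other? Along the path O2-C1 and C8-O4 change together.

Now the same pairs once more, O2 with C1 and C8 with O4. 97% into the stretch of the path in which the bonds change, the electronic energy at B3LYP-D3(BJ)/def2-SVP in the gas phase stands at 19.0 kcal/mol below the complex of the two partners; O2-C1 is 1.44 Å long (bond order 0.90), C8-O4 is 1.43 Å long (0.89). At 97% of that stretch the path is not yet at its end: the energy there lies 7.3 kcal/mol above the minimum at the product end of the path. The step has a -26.3 kcal/mol reaction energy in electronic energy between the minima at the two ends of the path at B3LYP-D3(BJ)/def2-SVP in the gas phase.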